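Student: If a paper quotes a barrier for this rearrangement, how high is it, and how does the number depend on the level it was evaluated at?

Tutor: Begin with the ring of atoms in which the bonds change. In `N#CC/[CH:3]=[CH:6]\[CH2:5][O:1][CH:8]=[CH2:2]` the atoms C2, C8, O1, C5, C6 and C3 follow one another in an open chain: a vinyl group, C2 and C8, hangs on the oxygen O1; O1 is bonded to the methylene carbon C5; C5 is bonded to the alkene carbon C6, which is doubly bonded to C3; and C3 carries the methylene arm that ends in the cyano group. The chain ends are C2 and C3. The bond C2-C3 forms, and O1-C5 breaks. The remaining four bonds change their order as drawn. C8-O1 rises to a double bond and gives the aldehyde, and C5-C6 rises to a double bond and gives the terminal vinyl group. C2-C8 drops to a single bond, and C6-C3 drops to a single bond. The product is `N#CC[C@@H:3]([CH2:2][CH:8]=[O:1])[CH:6]=[CH2:5]`, in which C3 has become a stereocentre. At the saddle point the reacting atoms form a ring of six atoms, in a chair shape. The cyano group stays outside that ring.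

The saddle point and the minima on both sides were optimised at B3LYP-D3(BJ)/def2-SVP in the gas phase; each other level is a single point on those structures. What is open, then: how high is the barrier at the geometry's own level, what does each other level make of it, and what of the reaction energy?

A convention comes before any energy: energies are given in electronic energy at B3LYP-D3(BJ)/def2-SVP in the gas phase, unless something else is named, and a barrier is counted from the reactant at its lowest located minimum.

For the barriers, keeping the structures of the saddle point and of the minima on both sides as B3LYP-D3(BJ)/def2-SVP gave them, the barrier in electronic energy above the reactant at its lowest located minimum in the gas phase is 27.8 kcal/mol at B3LYP-D3(BJ)/def2-SVP, 26.1 kcal/mol at B3LYP-D3(BJ)/6-31G(d), 26.8 kcal/mol at B3LYP-D3(BJ)/def2-TZVP, 33.2 kcal/mol at M06-2X/6-311+G(d,p) and 33.3 kcal/mol at ωB97M-V/def2-TZVP.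

Now the reaction energies. The geometry's own level yields a reaction energy of -19.4 kcal/mol in electronic energy between the separate, relaxed molecules of the two sides at B3LYP-D3(BJ)/def2-SVP in the gas phase. Next comes a reaction energy of -20.3 kcal/mol in electronic energy between the separate, relaxed molecules of the two sides at B3LYP-D3(BJ)/6-31G(d)//B3LYP-D3(BJ)/def2-SVP in the gas phase. With the third basis set the calculation finds a reaction energy of -18.6 kcal/mol in electronic energy between the separate, relaxed molecules of the two sides at B3LYP-D3(BJ)/def2-TZVP//B3LYP-D3(BJ)/def2-SVP in the gas phase. Then there is a reaction energy of -18.8 kcal/mol in electronic energy between the separate, relaxed molecules of the two sides at M06-2X/6-311+G(d,p)//B3LYP-D3(BJ)/def2-SVP in the gas phase. The fifth value is a reaction energy of -19.7 kcal/mol in electronic energy between the separate, relaxed molecules of the two sides at ωB97M-V/def2-TZVP//B3LYP-D3(BJ)/def2-SVP in the gas phase.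

What remains are the shifts of the barrier, in the same order of levels. Set against B3LYP-D3(BJ)/def2-SVP, B3LYP-D3(BJ)/6-31G(d)//B3LYP-D3(BJ)/def2-SVP lowers the barrier, counted from the reactant at its lowest located minimum, by 1.7 kcal/mol, both in electronic energy in the gas phase. Set against B3LYP-D3(BJ)/def2-SVP, M06-2X/6-311+G(d,p)//B3LYP-D3(BJ)/def2-SVP raises the barrier, counted from the reactant at its lowest located minimum, by 5.4 kcal/mol, both in electronic energy in the gas phase. Set against B3LYP-D3(BJ)/def2-SVP, ωB97M-V/def2-TZVP//B3LYP-D3(BJ)/def2-SVP raises the barrier, counted from the reactant at its lowest located minimum, by 5.5 kcal/mol, both in electronic energy in the gas phase.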